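In `[H]/[N:8]=[CH:7]/C.C[CH:4]([OH:5])[CH:6](C)N>>C[CH:4]=[O:5].C[CH:7]([NH2:8])[CH:6](C)N`, two bonds have to be made, C7-C6 and N8-H5, and two have to be broken, C6-C4 and H5-O5. Steps of two public data sets, computed anew, with the same pattern of forming, breaking and order-changing bonds between the same elements make up its class. The step starts from two neutral molecules and ends in two neutral molecules, and no ring is drawn in any of them. One reactant, `[H]/[N:8]=[CH:7]/C`, is ethanimine, the imine of acetaldehyde: C7 carries a methyl group and one hydrogen and is doubly bonded to N8, and N8 carries one hydrogen. The other reactant, `C[CH:6](N)[CH:4](C)[OH:5]`, is an amino alcohol on a four-carbon chain whose two inner carbons are C4 and C6. C4 carries a methyl group, one hydrogen and the hydroxyl group of O5, whose hydrogen is H5. C6 carries a methyl group, one hydrogen and an amino group. C6-C4 is thus the single bond between the two inner carbons of the chain, and H5-O5 is the bond of the hydroxyl group. No bond of the amino group on C6 stands among those that change, and the same is true of the three methyl groups. At the saddle point the reacting atoms form a ring of six atoms, running C7, N8, H5, O5, C4, C6 and back to C7. The products are acetaldehyde, `C[CH:4]=[O:5]`, in which C4-O5 rises to a double bond and C4 bears its methyl group and one hydrogen, and a diamine, `C[CH:7]([NH2:8])[CH:6](C)N`, in which C7-N8 drops to a single bond. In that diamine the new bond C7-C6 links the carbons of the two amine-bearing centres, and N8 now bears the former H5 beside its original hydrogen. Barriers from the separated molecules, in electronic energy, in the gas phase, on geometries optimised at B3LYP-D3(BJ)/def2-SVP. The barrier of this step: 68.8 kcal/mol at B3LYP/def2-SVP; 60.8 kcal/mol at B3LYP-D3(BJ)/def2-SVP; the move, -8.0 kcal/mol. That move has a median of -6.7 kcal/mol in its class (130 steps computed alike) and runs from -8.1 kcal/mol to -5.5 kcal/mol in eight of ten: this step lies inside that span. A next step of this class computed alike: its barrier at B3LYP/def2-SVP plus the class's median, give or take 1.4 kcal/mol, is what to expect at B3LYP-D3(BJ)/def2-SVP: it held in eight of ten or more of these steps. For this step too the sum came within the allowance: 62.1 kcal/mol, 1.3 kcal/mol from its barrier at B3LYP-D3(BJ)/def2-SVP; taken as it is, the barrier at B3LYP/def2-SVP misses that at B3LYP-D3(BJ)/def2-SVP by 8.0 kcal/mol; this step is one of the 130 steps counted.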